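Which groups sit on or next to the reacting atoms? The step is drawn as `Clc1ccc([CH:1]=[N+:9]=[N-:2])cc1.FC(F)[C:5]#[CH:7]>>FC(F)[C:5]1=[CH:7][N:2]=[N:9][C@H:1]1c1ccc(Cl)cc1`. In the left-hand molecule, the carbon C1 carries one hydrogen and a phenyl ring, and that ring has a chlorine para to C1. C1 is doubly bonded to the central nitrogen N9, which is doubly bonded to the end nitrogen N2. As drawn, N9 bears a formal positive charge and N2 a formal negative charge. In the right-hand molecule, the carbons C5 and C7 are joined by a triple bond. C7 carries one hydrogen. C5 carries a difluoromethyl group, a carbon with one hydrogen and two fluorines. No fluorine sits on a reacting atom itself; the two fluorines stand on the carbon next to C5.

The step drawn here, read from left to right, is a 1,3-dipolar cycloaddition of a diazo compound to an alkyne.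

Which atoms of the two molecules become joined? Two bonds form. C1-C5 is a new bond between the carbon bearing the chlorophenyl ring and the carbon bearing the difluoromethyl group. N2-C7 is a new bond between the end nitrogen and the alkyne carbon bearing hydrogen. The drawing marks no bond as broken.

What becomes of the bonds already present between the reacting atoms? C1-N9 drops to a single bond. C5-C7 is drawn triple in the alkyne and double in the product. N2-N9 is drawn double on both sides of the arrow. The product carries no formal charges.

What does the product look like? It holds one new five-membered ring, which contains two neighbouring nitrogens. Going round it, the atoms run C1, C5, C7, N2, N9 and back to C1. C1 now has four different neighbours: its hydrogen, the chlorophenyl ring, C5 and N9. It is drawn as a stereocentre with one configuration. C5 keeps the difluoromethyl group and C7 keeps its hydrogen, so these two ring carbons share the double bond. The chlorophenyl ring and the difluoromethyl group end up on neighbouring ring atoms, C1 and C5.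

What shape do the reacting atoms take between the two ends of the path? At the saddle point they form a ring of five atoms: C1, C5, C7, N2 and N9.

How far a bond has come means the share that it has made of its change in Wiberg bond order between the path's two ends; energies are electronic, at B3LYP-D3(BJ)/def2-SVP, in the gas phase, counted from the complex of the two partners. 15.2 kcal/mol up to the saddle point, -45.9 kcal/mol from end to end of the path. The saddle point in numbers: C1-C5 2.25 Å (bond order 0.28) and N2-C7 2.27 Å (bond order 0.28).

There the two forming bonds have come 26% of their way on the mean; in its class, 277 steps computed alike, the median is 26% and eight of ten lie between 23% and 29%: this step lies inside that span. Cut in two at their median reaction energy, -44.4 kcal/mol, these steps part so: the more downhill half has its saddle points at a median of 25%, the other half at 28%: in this class the bonds have come less far at the saddle points of the more downhill steps; this step is of the more downhill half. Three classes computed alike, in the order of their median reaction energies, each with that median and with the median of how far the bonds have come at its saddle points: this step's class, 277 steps: -44.4 kcal/mol, 26%; a propargyl Claisen-type [3,3]-sigmatropic rearrangement to an allene, 206 steps: -23.6 kcal/mol, 39%; a 1,3-shift of a silyl group from nitrogen to oxygen, 162 steps: +4.6 kcal/mol, 52%. On a next step of this step's class allow for 3 points to either side of the class's median: eight of ten or more of its steps lie within that; less far the more downhill that next step is.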